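`C[C:5](=[S:8])[O:3][c:9]1ccccc1[N+](=O)[O-]`

The bonds to be made and broken are C9-S8, which forms, and C9-O3, which breaks, in the reaction `C[C:5](=[S:8])[O:3][c:9]1ccccc1[N+](=O)[O-]>>C[C:5]([S:8][c:9]1ccccc1[N+](=O)[O-])=[O:3]`. As drawn, from left to right, this step is a 1,3 shift of an aryl group from oxygen to sulfur in O-aryl thiono compounds. The left side is a neutral thiono ester of acetic acid. Its central carbon, C5, carries a methyl group and is doubly bonded to S8, a terminal sulfur with no further partner. O3 bridges C5 and C9 by two single bonds. C9 is a carbon of a benzene ring and bears no hydrogen. One of its two ring neighbours carries a nitro group, which stands ortho to C9, with a formal positive charge on its nitrogen and a formal negative charge on one of its oxygens. The right side is an isomer of the left, a neutral thiol ester of acetic acid. C9 passes from O3 to S8, and S8 now bridges C5 and C9. C5-S8 drops to a single bond, and O3-C5 rises to a double bond. O3 is now the terminal oxygen of a carbonyl group at C5. All energies are electronic energies in the gas phase; by reaction energy is meant the difference between the reactant and the product, each at its lowest located minimum; one set of geometries, optimised at B3LYP-D3(BJ)/def2-SVP, serves both levels. This step's reaction energy is -10.5 kcal/mol at B3LYP-D3(BJ)/def2-SVP and -11.8 kcal/mol at ωB97M-V/def2-TZVP: a shift of -1.3 kcal/mol. In this class, with 253 steps counted, shifts run from -1.9 kcal/mol to -1.0 kcal/mol in eight cases of ten, with a median of -1.4 kcal/mol; this step is among those counted and lies inside that span. For a further step of this class, take 1.4 kcal/mol off its reaction energy at B3LYP-D3(BJ)/def2-SVP to estimate the one at ωB97M-V/def2-TZVP, give or take 0.5 kcal/mol, that span's farthest reach from its median; what the margin covers is the shift's spread among the counted steps, not the error of either level. On this step: -10.5 kcal/mol less 1.4 kcal/mol gives -11.9 kcal/mol; at ωB97M-V/def2-TZVP the calculation gives -11.8 kcal/mol; the difference, 0.1 kcal/mol, is inside the margin; without the median shift the two values lie 1.3 kcal/mol apart.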